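In `[CH:3]#[CH:6].Clc1cccc(O[BH:8]Oc2cccc(Cl)c2)c1>>Clc1cccc(O[B:8](Oc2cccc(Cl)c2)[CH:3]=[CH2:6])c1`, the bonds to be made are C3-B8 and C6-H8, and the bond to be broken is B8-H8.

As drawn, from left to right, this step is a hydroboration of an alkyne by a free monomeric borane, boron and hydrogen adding to one side over four centres.

What are the two molecules on the left? `[CH:3]#[CH:6]` is ethyne: two carbon atoms, C3 and C6, joined by a triple bond, each carrying one hydrogen and nothing else. As drawn the two carbons are alike, and only their labels tell them apart.

And the second molecule? `Clc1cccc(O[BH:8]Oc2cccc(Cl)c2)c1` is the borane. Its boron atom, B8, has three neighbours: H8 and two oxygen atoms. Each oxygen leads on to a benzene ring, and each ring carries one chlorine atom, with one ring carbon between the carbon bearing oxygen and the carbon bearing chlorine. The two aryloxy groups are identical as drawn.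

What stands on the right? `C=CB(Oc1cccc(Cl)c1)Oc1cccc(Cl)c1` is one molecule, formed from the two on the left. It is an ethene with boron on one of its carbons.

Where has each reacting atom ended up? B8 has C3 as its new neighbour, beside the two oxygen atoms, and it has three neighbours on this side as well. H8 passes from B8 to C6. C3 carries B8, its own hydrogen and C6. C6 carries the former H8, its own hydrogen and C3, which makes it a methylene end. The link C3-C6 is drawn triple on the left and double on the right.

One set of geometries, optimised at B3LYP-D3(BJ)/def2-SVP, serves both levels; a reaction energy is the difference between the separate, relaxed molecules of the two sides; the energies are electronic, in the gas phase.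

At B3LYP-D3(BJ)/def2-SVP this step's reaction energy is -56.3 kcal/mol; at ωB97M-V/def2-TZVP it is -50.7 kcal/mol; the shift is +5.6 kcal/mol.

Over 104 counted steps of this class, the shift has a median of +3.6 kcal/mol, eight of ten from +2.8 kcal/mol to +4.4 kcal/mol; among those counted, this step lies over that span.

For a further step of this class, its reaction energy at B3LYP-D3(BJ)/def2-SVP plus 3.6 kcal/mol stands for the one at ωB97M-V/def2-TZVP, with a margin of 0.8 kcal/mol, as far as that span reaches from the median; such a margin covers the move from one level to the other and says nothing of the error left at the second.

For this step the rule yields -56.3 kcal/mol plus 3.6 kcal/mol, that is -52.7 kcal/mol; the value computed at ωB97M-V/def2-TZVP is -50.7 kcal/mol; 2.0 kcal/mol apart, outside the margin.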